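`C/[CH:1]=[CH:3]\C.FC(F)(F)[C:6](=[O:5])[O:4][OH:10]`

Each alkene carbon, C1 and C3, carries one methyl group and one hydrogen, and the alkene `C/C=C\C` is the same in both reactions. The oxygen partner is a peroxy acid, and the group on its carbonyl carbon C6 is what varies. The trifluoromethyl member runs as `C/[CH:1]=[CH:3]\C.FC(F)(F)[C:6](=[O:5])[O:4][OH:10]>>C[C@@H:1]1[C@H:3](C)[O:10]1.FC(F)(F)[C:6]([OH:5])=[O:4]`, and the methyl member starts from the peroxy acid `CC(=O)OO`.

Where does the varied group sit relative to the reacting atoms? It stands on C6, next to O4 and O5. As drawn, C1-O10 and C3-O10 form, so a ring of C1, C3 and O10 closes. O10-O4 breaks, O10-H10 breaks, and H10-O5 forms.

What would the change do to the barrier? The forecaster reasoned that the rate would depend on how electrophilic O10 is and how good a leaving fragment the acid is. It reasoned that a trifluoromethyl group would pull electron density through the carbonyl and would stabilise the departing acid. It reasoned that a methyl group would make O10 less electrophilic. It mistakenly thought the peroxide hydrogen would move more readily onto an electron-poor carbonyl, which is in fact a poorer proton acceptor. The forecaster expected the trifluoromethyl member to have the lower barrier, and it guessed the size of the gap.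

Unless something else is named, an energy here is an electronic energy at ωB97M-V/def2-TZVP on geometries from B3LYP-D3(BJ)/def2-SVP in the gas phase and a barrier is counted from the separated molecules. On the order of the two barriers, the blind forecast that the trifluoromethyl member would have the lower barrier holds: the barrier in electronic energy above the separated molecules at ωB97M-V/def2-TZVP//B3LYP-D3(BJ)/def2-SVP in the gas phase for the methyl member, 21.6 kcal/mol, is higher than that for the trifluoromethyl member, 14.6 kcal/mol. The blind forecast of 5.0 kcal/mol for the gap by which the trifluoromethyl member would lie below the other, both barriers taken in electronic energy above the separated molecules at ωB97M-V/def2-TZVP//B3LYP-D3(BJ)/def2-SVP in the gas phase, came out 2.0 kcal/mol too small, which counts as a hit. Stated from one member to the other, the barrier in electronic energy above the separated molecules at ωB97M-V/def2-TZVP//B3LYP-D3(BJ)/def2-SVP in the gas phase of the trifluoromethyl member lies 7.0 kcal/mol below that of the methyl member.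

What do the two transition states look like? By bond order is meant the Wiberg bond order in the IAO basis, at B3LYP-D3(BJ)/def2-SVP. In the calculation, the transition state is early in both members.

How far has the peroxide bond come? The varied group stands next to O4, and the question goes to O10-O4. Here O10-O4 has covered 42% of the way to its product bond order at the transition state of the trifluoromethyl member, and O10-O4 has covered 47% of the way to its product bond order at the transition state of the methyl member.

What of the two bonds to the alkene carbons? The share of its change in bond order that C1-O10 has made at the transition state of the trifluoromethyl member, 25%, is smaller than that at the transition state of the methyl member, 31%, and the share of its change in bond order that C3-O10 has made at the transition state of the methyl member, 32%, is larger than that at the transition state of the trifluoromethyl member, 25%. Within each member, C3-O10 and C1-O10 are about equally far along at the transition state of the trifluoromethyl member, and C3-O10 and C1-O10 are about equally far along at the transition state of the methyl member.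

Then the hydrogen, which stands between O10 and O5. The share of its change in bond order that O10-H10 has made at the transition state of the trifluoromethyl member, 2%, is smaller than that at the transition state of the methyl member, 10%. On the receiving side, the share of its change in bond order that H10-O5 has made at the transition state of the methyl member, 16%, and that at the transition state of the trifluoromethyl member, 11%, are about the same. Set against the peroxide bond, at the transition state of the trifluoromethyl member, O10-H10 is less advanced than O10-O4, and O10-O4 is further along than O10-H10 at the transition state of the methyl member.

How far has the whole set of bonds come? The mean share of their change in bond order that the several forming and breaking bonds have made at the transition state of the trifluoromethyl member, 21%, is smaller than that at the transition state of the methyl member, 27%.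

How evenly do they change? The synchronicity at the transition state of the trifluoromethyl member, 0.65, is smaller than that at the transition state of the methyl member, 0.73.

Where does the step end? The reaction energy in electronic energy between the separate, relaxed molecules of the two sides at ωB97M-V/def2-TZVP//B3LYP-D3(BJ)/def2-SVP in the gas phase for the trifluoromethyl member, -55.5 kcal/mol, is lower than that for the methyl member, -52.1 kcal/mol.

One question remains: what do the two barriers look like at the level of the geometries? There, the barrier in electronic energy above the separated molecules at B3LYP-D3(BJ)/def2-SVP in the gas phase for the trifluoromethyl member, 4.5 kcal/mol, is lower than that for the methyl member, 10.7 kcal/mol.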